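For the step `CCO[C@H:2]1[C:4](=O)[C:9](C)=[C:5]1C>>CCO/[CH:2]=[C:5](/C)[C:9](C)=[C:4]=O`, where on the path does the transition state lie, and how high is the barrier?

The answer starts from the bonds. One bond has to break, C4-C2, and no bond forms between atoms that were unbonded in the reactant. The other three changes are changes of order between atoms that stay joined: C4-C9 rises to a double bond, C5-C2 rises to a double bond, and C9-C5 drops to a single bond.

Now the structures. The reactant holds a four-membered ring. Going round that ring, C2 carries the ethoxy group and one hydrogen and is a stereocentre; C4 is the carbonyl carbon; C9 and C5 each carry a methyl group and are joined by the ring double bond; C5 is bonded back to C2. Cutting C4-C2 takes out the link between the carbonyl carbon and the ethoxy-bearing carbon, so the ring is gone and an open chain remains. The chain as drawn runs from C2, which keeps the ethoxy group, through C5 and C9, each still with its methyl group, to C4, which keeps its oxygen. In that chain C4 has double bonds on both sides, to C9 and to oxygen, and C2 is now a doubly bonded carbon with one hydrogen. Reactant and product hold the same atoms.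

The step drawn here, read from left to right, is an electrocyclic ring opening of a cyclobutenone to a vinylketene.

Three things are open. How high does the transition state stand above the ring? Where on the path does it lie? And what energy separates the two ends of the path?

Energies come in from here on. Barriers are counted from the minimum at the reactant end of the path; unless something else is named they are given in electronic energy, in the gas phase, at B3LYP-D3(BJ)/def2-SVP. By bond order is meant the Wiberg bond order in the IAO basis.

The bond to follow along the path is the one that has to break, with C4 and C2 as the two atoms to watch. 6% into the stretch of the path in which the bonds change, the electronic energy at B3LYP-D3(BJ)/def2-SVP in the gas phase stands at 17.2 kcal/mol above the minimum at the reactant end of the path; C4-C2 is 1.69 Å long (bond order 0.82).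

The next place to look is the top of the path, and the shape of the profile that leads through it. The path has a single stage. The transition state lies at 56% of the stretch of the path in which the bonds change, and judged by how far the bond changes have come, the transition state is late. Where does the breaking bond reach the midpoint of its change? C4-C2 reaches half of its change at 48% of the stretch of the path in which the bonds change.

How high does that transition state stand? The climb comes out as a 35.3 kcal/mol barrier in electronic energy above the minimum at the reactant end of the path at B3LYP-D3(BJ)/def2-SVP in the gas phase. Beside it stands a 39.3 kcal/mol barrier in electronic energy above the minimum at the reactant end of the path at ωB97M-V/def2-TZVP//B3LYP-D3(BJ)/def2-SVP in the gas phase.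

What remains to look at is the other side of the top, with C4 and C2 again the atoms to watch. 98% into the stretch of the path in which the bonds change, the electronic energy at B3LYP-D3(BJ)/def2-SVP in the gas phase stands at 23.3 kcal/mol above the minimum at the reactant end of the path; C4-C2 is 2.53 Å long (bond order 0.10). The point at 98% of that stretch is not the path's end: its energy stands 22.6 kcal/mol above the minimum at the product end of the path. The calculation finds a reaction energy of 0.7 kcal/mol in electronic energy between the minima at the two ends of the path at B3LYP-D3(BJ)/def2-SVP in the gas phase.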